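Notes to self on this one, structures first. The reactant `COC(=O)[C:4]1=[C:3](c2cccc(F)c2)[CH2:1][C:7](=[O:8])[CH2:9]1` is a five-membered ring ketone. The carbonyl carbon C7 carries O8 and sits between two methylene carbons, C1 and C9. C1 is bonded to C3, which bears the meta-fluorophenyl group. C9 is bonded to C4, which bears the ester group. C3 and C4 share the ring double bond, and both substituents stand on that double bond, one atom away from the methylene carbons.

The step as drawn: `COC(=O)[C:4]1=[C:3](c2cccc(F)c2)[CH2:1][C:7](=[O:8])[CH2:9]1>>COC(=O)[C:4]([C:3](c1cccc(F)c1)=[CH2:1])=[CH2:9].[C-:7]#[O+:8]`. The step drawn here, read from left to right, is a cheletropic loss of carbon monoxide from a cyclic ketone to a diene. C1-C7 and C9-C7 break, which frees C7 and O8 as carbon monoxide. C1-C3 rises to a double bond, C4-C9 rises to a double bond, and C3-C4 drops to a single bond.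

How hard should that be, going by the structures alone? The forecaster reasoned that two strong sigma bonds would have to stretch far before the new pi system and the carbon monoxide triple bond were well developed. The forecaster thought the aryl and ester groups would help only through conjugation with the emerging diene. The forecaster argued that both groups would twist out of the diene plane, which would limit that gain. For the two sides, the forecaster reasoned that the fragments should lie above the ring in electronic energy, since two carbon-carbon bonds would be lost. The triple bond of carbon monoxide was thought to pay back some of that cost.

Now for the height of the saddle point. Unless something else is named, an energy here is an electronic energy at ωB97M-V/def2-TZVP on geometries from B3LYP-D3(BJ)/def2-SVP in the gas phase, and a barrier is counted from the reactant at its lowest located minimum. The climb comes out as a barrier of 54.6 kcal/mol in electronic energy above the reactant at its lowest located minimum at ωB97M-V/def2-TZVP//B3LYP-D3(BJ)/def2-SVP in the gas phase. The blind forecast of 47.0 kcal/mol for the barrier in electronic energy above the reactant at its lowest located minimum at ωB97M-V/def2-TZVP//B3LYP-D3(BJ)/def2-SVP in the gas phase was 7.6 kcal/mol too low.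

Next, the level of theory, with the geometries kept. On the geometries optimised at B3LYP-D3(BJ)/def2-SVP, the saddle point's and those of the minima on both sides, the barrier in electronic energy above the reactant at its lowest located minimum in the gas phase comes to 54.2 kcal/mol at B3LYP-D3(BJ)/def2-SVP, 55.0 kcal/mol at B3LYP/6-31G(d), 57.8 kcal/mol at ωB97X-D/6-311+G(d,p), 62.1 kcal/mol at ωB97X-D/def2-SVP and 54.6 kcal/mol at ωB97M-V/def2-TZVP. Shift by shift, starting with the smallest basis: in electronic energy in the gas phase, the change from B3LYP-D3(BJ)/def2-SVP to B3LYP/6-31G(d)//B3LYP-D3(BJ)/def2-SVP moves the barrier, counted from the reactant at its lowest located minimum, by 0.7 kcal/mol, which counts as about the same (this shift includes the effect of dropping the dispersion correction). Then the second comparison: in electronic energy in the gas phase, the change from B3LYP-D3(BJ)/def2-SVP to ωB97X-D/6-311+G(d,p)//B3LYP-D3(BJ)/def2-SVP raises the barrier, counted from the reactant at its lowest located minimum, by 3.5 kcal/mol. The third one reads the same way round: in electronic energy in the gas phase, the change from B3LYP-D3(BJ)/def2-SVP to ωB97X-D/def2-SVP//B3LYP-D3(BJ)/def2-SVP raises the barrier, counted from the reactant at its lowest located minimum, by 7.9 kcal/mol.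

That leaves where the step leads, the diene and carbon monoxide. The path has a reaction energy in electronic energy between the minima at the two ends of the path at ωB97M-V/def2-TZVP//B3LYP-D3(BJ)/def2-SVP in the gas phase that comes to 23.5 kcal/mol. The step also has a reaction energy in electronic energy between the minima at the two ends of the path at B3LYP-D3(BJ)/def2-SVP in the gas phase that comes to 28.5 kcal/mol. The two sides show a reaction energy in electronic energy between the separate, relaxed molecules of the two sides at ωB97M-V/def2-TZVP//B3LYP-D3(BJ)/def2-SVP in the gas phase that comes to 24.9 kcal/mol. The blind forecast of 14.0 kcal/mol for the reaction energy in electronic energy between the separate, relaxed molecules of the two sides at ωB97M-V/def2-TZVP//B3LYP-D3(BJ)/def2-SVP in the gas phase was 10.9 kcal/mol too low.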